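Reading the groups off the drawing of `Br[C:4]([CH:2]=[CH2:8])=[CH2:3].CC(C)[CH:6]=[O:1]>>CC(C)[C@H:6]1[CH2:8][CH:2]=[C:4](Br)[CH2:3][O:1]1`: bromine sits on C4, an inner carbon of the diene, and C4 is doubly bonded to the methylene end C3. The other inner carbon, C2, carries one hydrogen and is doubly bonded to the other methylene end, C8. A single bond joins C2 and C4. Neither C3 nor C8 bears anything beyond its two hydrogens, and the bromine stands on the carbon right next to C3. In the aldehyde `CC(C)[CH:6]=[O:1]`, C6 carries one hydrogen and an isopropyl group and is doubly bonded to O1, which bears nothing else.

The step drawn here, read from left to right, is a hetero-Diels-Alder reaction of a diene with a heterodienophile.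

The reacting atoms are the four diene carbons C8, C2, C4 and C3, plus C6 and O1 of the carbonyl group. Two bonds form. C8-C6 is a new bond from the methylene end on the side of C2 to the aldehyde carbon. C3-O1 is a new bond from the methylene end beside the bromine-bearing carbon to the oxygen. In the same step C8-C2 drops to a single bond, C4-C3 drops to a single bond, and C6-O1 drops to a single bond, while C2-C4 rises to a double bond. At the saddle point the reacting atoms form a ring of six atoms, and the transition state is exo.

The product `CC(C)[C@H:6]1[CH2:8][CH:2]=[C:4](Br)[CH2:3][O:1]1` has a new six-membered ring made of O1 and five carbons. C4 keeps its bromine and now carries the ring's double bond, C3 is a methylene group on the ring oxygen, and C6 is a stereocentre bearing the isopropyl group, one hydrogen, C8 and O1.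

Geometries from B3LYP-D3(BJ)/def2-SVP; on them electronic energies in the gas phase, barriers from the separated molecules.

At B3LYP-D3(BJ)/def2-SVP this step's barrier is 23.5 kcal/mol, at B3LYP-D3(BJ)/def2-TZVP 26.9 kcal/mol: a move by +3.4 kcal/mol.

For that change the class's median is +3.9 kcal/mol over 638 steps computed alike; eight of ten lie between +3.0 kcal/mol and +4.9 kcal/mol; this step lies inside that span.

In eight of ten or more of these steps the class's median, added to the barrier at B3LYP-D3(BJ)/def2-SVP, gave the barrier at B3LYP-D3(BJ)/def2-TZVP to within 1.0 kcal/mol: on a next step of the class computed alike allow for that much.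

On this step itself 23.5 kcal/mol with the median added gives 27.4 kcal/mol, 0.5 kcal/mol from the 26.9 kcal/mol at B3LYP-D3(BJ)/def2-TZVP: within that allowance.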